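The place to start is the ring of atoms in which the bonds change, and the step as drawn is `O=[N+]([O-])c1cccc([C@H:1]([O:9][CH:4]=[CH2:6])[CH:7]=[CH2:8])c1>>O=[N+]([O-])c1cccc(/[CH:1]=[CH:7]/[CH2:8][CH2:6][CH:4]=[O:9])c1`. At the saddle point the reacting atoms form a ring of six, C1, O9, C4, C6, C8 and C7, and its shape is a boat. Which bonds are at stake? In the reactant C1 carries the benzene ring with its nitro group, O9 and C7, and C7 is double-bonded to C8. O9 is also joined to C4, and C4 carries a double bond to C6. C6-C8 forms and O9-C1 breaks. C4-O9 rises to a double bond, and so does C1-C7. C6-C4 drops to a single bond, and so does C7-C8. As drawn, from left to right, this step is a Claisen-type [3,3]-sigmatropic rearrangement of an allyl vinyl or allyl aryl ether, sulfide or amine.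

A sceptic now asks what a barrier for this step is worth. At which level was the geometry found? The saddle point and the minima on both sides were optimised at B3LYP-D3(BJ)/def2-SVP, and every other level here is a single point on those geometries. Three questions are open: how high is the barrier at each level, how far does that number differ from level to level, and what does the reaction energy come to? What follows is electronic energy at B3LYP-D3(BJ)/def2-SVP in the gas phase, with each barrier counted from the reactant at its lowest located minimum, wherever nothing else is named.

What does the dispersion term do, with the basis set left alone? At B3LYP-D3(BJ)/def2-SVP, in electronic energy, the D3(BJ) dispersion term moves the barrier, counted from the reactant at its lowest located minimum, by 0.6 kcal/mol: the two values count as about the same. Now hold the functional and exchange the basis set: what has to be known is the size and the sign of each shift. For the first exchange, in electronic energy in the gas phase, the change from B3LYP-D3(BJ)/def2-SVP to B3LYP-D3(BJ)/6-31G(d)//B3LYP-D3(BJ)/def2-SVP lowers the barrier, counted from the reactant at its lowest located minimum, by 1.4 kcal/mol. For the second, in electronic energy in the gas phase, the change from B3LYP-D3(BJ)/def2-SVP to B3LYP-D3(BJ)/def2-TZVP//B3LYP-D3(BJ)/def2-SVP lowers the barrier, counted from the reactant at its lowest located minimum, by 2.3 kcal/mol. Two levels remain, each differing from the geometry's own level in functional and basis set alike. With the first of them, in electronic energy in the gas phase, the change from B3LYP-D3(BJ)/def2-SVP to M06-2X/def2-TZVP//B3LYP-D3(BJ)/def2-SVP raises the barrier, counted from the reactant at its lowest located minimum, by 8.8 kcal/mol. With the second, in electronic energy in the gas phase, the change from B3LYP-D3(BJ)/def2-SVP to ωB97X-D/6-311+G(d,p)//B3LYP-D3(BJ)/def2-SVP raises the barrier, counted from the reactant at its lowest located minimum, by 6.1 kcal/mol.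

Only now is the barrier itself worth stating. Which value belongs to which level? The barrier in electronic energy above the reactant at its lowest located minimum in the gas phase, always with the saddle point and the minima on both sides as optimised at B3LYP-D3(BJ)/def2-SVP, comes to 27.6 kcal/mol at B3LYP-D3(BJ)/def2-SVP, 28.2 kcal/mol at B3LYP/def2-SVP, 26.2 kcal/mol at B3LYP-D3(BJ)/6-31G(d), 25.3 kcal/mol at B3LYP-D3(BJ)/def2-TZVP, 36.4 kcal/mol at M06-2X/def2-TZVP and 33.7 kcal/mol at ωB97X-D/6-311+G(d,p).

One question is left: what separates the two ends of the step at these levels? The step comes out with a reaction energy of -21.1 kcal/mol between the reactant and the product, each at its lowest located minimum, in electronic energy at B3LYP-D3(BJ)/def2-SVP in the gas phase. Beside that stands a reaction energy of -23.5 kcal/mol between the reactant and the product, each at its lowest located minimum, in electronic energy at B3LYP/def2-SVP//B3LYP-D3(BJ)/def2-SVP in the gas phase. The first exchange of basis set brings a reaction energy of -22.2 kcal/mol between the reactant and the product, each at its lowest located minimum, in electronic energy at B3LYP-D3(BJ)/6-31G(d)//B3LYP-D3(BJ)/def2-SVP in the gas phase. The second brings a reaction energy of -21.0 kcal/mol between the reactant and the product, each at its lowest located minimum, in electronic energy at B3LYP-D3(BJ)/def2-TZVP//B3LYP-D3(BJ)/def2-SVP in the gas phase. The first of the two remaining levels yields a reaction energy of -18.3 kcal/mol between the reactant and the product, each at its lowest located minimum, in electronic energy at M06-2X/def2-TZVP//B3LYP-D3(BJ)/def2-SVP in the gas phase. The second yields a reaction energy of -22.1 kcal/mol between the reactant and the product, each at its lowest located minimum, in electronic energy at ωB97X-D/6-311+G(d,p)//B3LYP-D3(BJ)/def2-SVP in the gas phase.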